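The bond to break in `C[Si](C)(C)[C@@H:4]1[C:6](=O)[CH:3]=[C:2]1c1ccoc1>>C[Si](C)(C)/[CH:4]=[C:2](\c1ccoc1)[CH:3]=[C:6]=O` is C6-C4. Nothing new is joined up between atoms that stood apart on the left; the rest is a change of bond type along the same carbon skeleton. C6-C3 rises to a double bond, C2-C4 rises to a double bond, and C3-C2 drops to a single bond. On the left, C4, C6, C3 and C2 make up a four-membered ring. C4 carries the trimethylsilyl group and a hydrogen, C2 carries the furan ring, and C6 carries the carbonyl oxygen. On the right the ring is gone, and an open chain runs from C4 through C2 and C3 to C6, with the oxygen still on C6 and the furan ring still on C2. The step drawn here, read from left to right, is an electrocyclic ring opening of a cyclobutenone to a vinylketene.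

As someone who makes molecules, I want the price of this one step. The saddle point and the minima on both sides were optimised at B3LYP-D3(BJ)/def2-SVP in gas phase. The other two levels, B3LYP/6-31G(d) and M06-2X/6-31G(d), are single points on those same structures. How high does each level put the saddle point? How far apart do the levels stand? And what does each give for the two ends of the path?

Here barriers are counted from the reactant at its lowest located minimum; unless something else is named they are given in electronic energy, in the gas phase, at B3LYP-D3(BJ)/def2-SVP. The ring opening of `C[Si](C)(C)[C@@H]1C(=O)C=C1c1ccoc1` faces a barrier of 25.6 kcal/mol in electronic energy above the reactant at its lowest located minimum at B3LYP-D3(BJ)/def2-SVP in the gas phase. On the same structures, the calculation gives a barrier of 26.5 kcal/mol in electronic energy above the reactant at its lowest located minimum at B3LYP/6-31G(d)//B3LYP-D3(BJ)/def2-SVP in the gas phase. The third level comes out with a barrier of 29.7 kcal/mol in electronic energy above the reactant at its lowest located minimum at M06-2X/6-31G(d)//B3LYP-D3(BJ)/def2-SVP in the gas phase.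

Now the two ends of the path, `C[Si](C)(C)[C@@H]1C(=O)C=C1c1ccoc1` and `C[Si](C)(C)/C=C(/C=C=O)c1ccoc1`. The level of the geometries gives a 2.5 kcal/mol reaction energy in electronic energy between the separate, relaxed molecules of the two sides at B3LYP-D3(BJ)/def2-SVP in the gas phase. Next to it stands a 4.1 kcal/mol reaction energy in electronic energy between the separate, relaxed molecules of the two sides at B3LYP/6-31G(d)//B3LYP-D3(BJ)/def2-SVP in the gas phase. The third level comes out with a 4.3 kcal/mol reaction energy in electronic energy between the separate, relaxed molecules of the two sides at M06-2X/6-31G(d)//B3LYP-D3(BJ)/def2-SVP in the gas phase.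

How far apart, then, do the levels put the barrier of this one saddle point? Set against B3LYP-D3(BJ)/def2-SVP, B3LYP/6-31G(d)//B3LYP-D3(BJ)/def2-SVP moves the barrier, counted from the reactant at its lowest located minimum, by 0.9 kcal/mol, which counts as about the same, both in electronic energy in the gas phase. Next in the same order, set against B3LYP-D3(BJ)/def2-SVP, M06-2X/6-31G(d)//B3LYP-D3(BJ)/def2-SVP raises the barrier, counted from the reactant at its lowest located minimum, by 4.1 kcal/mol, both in electronic energy in the gas phase.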